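How does this ring give up its carbon dioxide, and how high is the climb on the way there?

Start with the drawing and with what sits on each reacting atom: `C[C:5]1=[C:2](C(F)(F)F)[CH2:8][O:6][C:9](=O)[CH2:1]1>>C[C:5]([C:2](C(F)(F)F)=[CH2:8])=[CH2:1].O=[C:9]=[O:6]`. On the left, C5 carries a methyl group and C2 carries the trifluoromethyl group, and these two carbons share the ring double bond. C8 is a methylene carbon on C2, and it is joined to the ring oxygen O6. O6 is joined to the carbonyl carbon C9, which also carries the carbonyl oxygen. C9 is joined to the methylene carbon C1, and C1 is joined to C5. The ring as drawn has six members.

On the right stand the diene `[CH2:1]=[C:5](C)[C:2](=[CH2:8])C(F)(F)F` and carbon dioxide `O=[C:9]=[O:6]`. Compare the two sides bond by bond. C1-C9 breaks and C8-O6 breaks. C1-C5 rises to a double bond, and so does C2-C8. C5-C2 drops to a single bond. O6-C9 rises to a double bond, and O6 leaves with C9. The methyl group stays on C5 and the trifluoromethyl group stays on C2.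

The step drawn here, read from left to right, is a retro-hetero-Diels-Alder loss of carbon dioxide from a 3,6-dihydro-2-pyranone to a diene.

Keep one matter of vocabulary in mind for what comes: by bond order is meant the Wiberg bond order in the IAO basis.

Before any number comes in, it helps to ask what someone would expect with only these drawings in hand. The forecaster reasoned that the ring would open through a single transition state with no intermediate. The forecaster argued that the two breaking bonds would be unequal partners. It expected that stretching C8-O6 would build allylic character over C8, C2 and C5, and that the leaving fragment would take on carboxylate character. The methyl group on C5 should support positive charge at the far end of that allyl unit, while the trifluoromethyl group on C2 should work against it. The forecaster thought of C1-C9 as a carbon-carbon bond to a carbonyl carbon, and it reasoned that this bond would gain less from charge separation. The forecaster concluded that C8-O6 would change before C1-C9 within one connected event. The forecaster judged that the transition state would be central. It expected the effects of the methyl group and the trifluoromethyl group on the barrier to roughly cancel. The forecaster guessed a figure for the barrier, expecting it to stand under that of a pure hydrocarbon ring opening.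

Now we can leave the drawings and walk along the path. Unless something else is named, an energy here is an electronic energy at B3LYP-D3(BJ)/def2-SVP in the gas phase, and a barrier is counted from the minimum at the reactant end of the path.

Take the overall course of the step: the blind forecast that the path would run in one stage holds: the path runs in one stage.

Watch the two ring bonds that break: at 23% of the stretch of the path in which the bonds change the electronic energy at B3LYP-D3(BJ)/def2-SVP in the gas phase is 27.0 kcal/mol above the minimum at the reactant end of the path, with C1-C9 at 1.58 Å (bond order 0.88), C8-O6 at 1.84 Å (0.70).

Where does the transition state lie? The transition state comes at 51% of the stretch of the path in which the bonds change. The climb to that saddle point comes out as a barrier of 39.2 kcal/mol in electronic energy above the minimum at the reactant end of the path at B3LYP-D3(BJ)/def2-SVP in the gas phase. Beside that number stands a barrier of 44.2 kcal/mol in electronic energy above the minimum at the reactant end of the path at ωB97M-V/def2-TZVP//B3LYP-D3(BJ)/def2-SVP in the gas phase. As for the height of the climb, the blind forecast of 38.0 kcal/mol for the barrier in electronic energy above the minimum at the reactant end of the path at B3LYP-D3(BJ)/def2-SVP in the gas phase lies 1.2 kcal/mol under the calculated value and counts as a hit. The blind forecast that the transition state would be central holds: judged by how far the bond changes have come, the transition state is central.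

Do the two breaking bonds change together, or one after the other? Take each bond in turn and find the place where it has gone through the middle of its change. C8-O6 reaches half of its change at 40% of the stretch of the path in which the bonds change, and C1-C9 reaches half of its change at 58% of that stretch. At the transition state, C8-O6 is further along than C1-C9. On the sequence: the blind forecast that C8-O6 would change before C1-C9 along the path holds: along the path C8-O6 changes before C1-C9.

What is left to see on the far side of the saddle point? Look once more at the same pair of bonds: at 96% of the stretch of the path in which the bonds change the electronic energy at B3LYP-D3(BJ)/def2-SVP in the gas phase is 18.7 kcal/mol above the minimum at the reactant end of the path, with C1-C9 at 2.34 Å (bond order 0.09), C8-O6 at 2.43 Å (0.03). At 96% of that stretch the path is not yet at its end: the energy there lies 18.9 kcal/mol above the minimum at the product end of the path. The step has a reaction energy of -0.2 kcal/mol in electronic energy between the minima at the two ends of the path at B3LYP-D3(BJ)/def2-SVP in the gas phase.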